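`Br[C:7]([CH:4]=[CH2:6])=[CH2:1].CN(C)C(=O)C[CH:2]=[O:9]`

The aldehyde carbon C2 carries a methylene group, and that methylene carries the one group that varies. For the dimethylcarbamoyl member the reaction as drawn is `Br[C:7]([CH:4]=[CH2:6])=[CH2:1].CN(C)C(=O)C[CH:2]=[O:9]>>CN(C)C(=O)C[C@H:2]1[CH2:6][CH:4]=[C:7](Br)[CH2:1][O:9]1`. The diene `[CH2:6]=[CH:4][C:7](=[CH2:1])Br` is common to both members, with bromine on C7. The aldehyde is `CN(C)C(=O)C[CH:2]=[O:9]` in the dimethylcarbamoyl member and `N#Cc1cccc(C[CH:2]=[O:9])c1` in the 3-cyanophenyl member. The change therefore stands next to a reacting atom, on the carbon joined to C2.

Which bonds change? C6-C2 and C1-O9 form, closing a ring of six atoms. C2-O9 drops to a single bond, C4-C7 rises to a double bond, and C6-C4 and C7-C1 drop to single bonds.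

What should the varied group do to the barrier? The forecaster reasoned that the saturated methylene would stop either group from conjugating with the aldehyde. It expected the dimethylcarbamoyl group to draw electron density away from C2 and make the aldehyde more electrophilic. The forecaster thought that the pull of the cyano group on C2 would be much weaker, since its ring would be insulated by the benzylic carbon. The forecaster concluded that the dimethylcarbamoyl member should have the lower barrier. It expected a limited gap, since the activation would be inductive.

Unless something else is named, an energy here is an electronic energy at ωB97M-V/def2-TZVP on geometries from B3LYP-D3(BJ)/def2-SVP in the gas phase and a barrier is counted from the separated molecules. The direction of the effect: the blind forecast that the dimethylcarbamoyl member would have the lower barrier does not hold: the barrier in electronic energy above the separated molecules at ωB97M-V/def2-TZVP//B3LYP-D3(BJ)/def2-SVP in the gas phase for the dimethylcarbamoyl member, 25.3 kcal/mol, is higher than that for the 3-cyanophenyl member, 24.0 kcal/mol. On its size, the blind forecast of 1.5 kcal/mol for the gap by which the dimethylcarbamoyl member would lie below the other, both barriers taken in electronic energy above the separated molecules at ωB97M-V/def2-TZVP//B3LYP-D3(BJ)/def2-SVP in the gas phase, came out 2.8 kcal/mol too large.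

How far apart do the two members stand? From one member to the other, the barrier in electronic energy above the separated molecules at ωB97M-V/def2-TZVP//B3LYP-D3(BJ)/def2-SVP in the gas phase of the 3-cyanophenyl member lies 1.3 kcal/mol below that of the dimethylcarbamoyl member.

What do the two transition states look like? In each, the reacting atoms form a ring of six atoms, and each is endo. The varied group stands on the carbon joined to C2. The bond to ask about is C6-C2, then C1-O9 at the other end of the aldehyde, then how evenly the two change. Bond orders are Wiberg bond orders in the IAO basis, at B3LYP-D3(BJ)/def2-SVP. The two members are about the same in the mean share of their change in bond order that the two forming bonds have made, the share of its change in bond order that C6-C2 has made, the share of its change in bond order that C1-O9 has made and the synchronicity, all at the transition state. As for the place on the path, the transition state is central in both members.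

Where does the step end? The reaction energy in electronic energy between the separate, relaxed molecules of the two sides at ωB97M-V/def2-TZVP//B3LYP-D3(BJ)/def2-SVP in the gas phase for the dimethylcarbamoyl member, -29.5 kcal/mol, and that for the 3-cyanophenyl member, -30.3 kcal/mol, are about the same.

And the barriers at the geometry's own level? The barrier in electronic energy above the separated molecules at B3LYP-D3(BJ)/def2-SVP in the gas phase for the dimethylcarbamoyl member, 19.7 kcal/mol, is higher than that for the 3-cyanophenyl member, 17.1 kcal/mol.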